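A propyl group on sulfur and a trifluoromethyl group on an alkyne carbon stand at the two ends of the reacting chain in this step: `CCC[S:5][O:9][CH2:4][C:2]#[C:1]C(F)(F)F>>CCC[S@@:5](=[O:9])[C:1](C(F)(F)F)=[C:2]=[CH2:4]`. As drawn, from left to right, this step is a [2,3]-sigmatropic rearrangement of a propargylic sulfenate to an allenyl sulfoxide. The reactant is an open chain with no ring. S5 carries the propyl group and a single bond to O9, and it has no other neighbour as drawn. O9 links S5 to the methylene carbon C4, which bears two hydrogens. C4 is bonded to C2, one end of the carbon-carbon triple bond, and C2 has no substituent beyond C4 and C1. C1, the other end of the triple bond, bears the trifluoromethyl group. The five reacting atoms therefore lie in one unbranched sequence, S5, O9, C4, C2, C1, with sulfur and the alkyne carbon C1 at its ends. These two end atoms are the pair that becomes bonded: C1-S5 forms, and C4-O9 breaks. In the same step, C2-C4 rises to a double bond, O9-S5 rises to a double bond, and C1-C2 drops from a triple to a double bond. At the saddle point, the reacting atoms form a ring of five atoms. New in the product are the sulfur-oxygen double bond, the bond from sulfur to C1, and a cumulated pair of double bonds running from C1 through C2 to C4. C1 now bears sulfur and the trifluoromethyl group, and C4 is a terminal methylene carbon. S5 bears the propyl group, O9 and C1, and it is drawn as a stereocentre of defined configuration. Gas phase, electronic energies, barriers from the reactant at its lowest located minimum; the geometries come from B3LYP-D3(BJ)/def2-SVP. This step's barrier reads 18.2 kcal/mol at B3LYP-D3(BJ)/def2-SVP and 12.5 kcal/mol at B3LYP-D3(BJ)/def2-TZVP, a move by -5.7 kcal/mol. The class's own record, 66 steps computed alike: a median move of -5.2 kcal/mol, eight of ten from -6.0 kcal/mol to -4.3 kcal/mol: this step lies inside that span. What to allow for on a next step of this class computed alike: 0.9 kcal/mol around the barrier at B3LYP-D3(BJ)/def2-SVP with the class's median added, as in eight of ten or more of these steps. For this step the sum is 13.0 kcal/mol and the barrier at B3LYP-D3(BJ)/def2-TZVP 12.5 kcal/mol: 0.5 kcal/mol apart, within the allowance; without the median added the miss is 5.7 kcal/mol; this step is one of the 66 steps counted.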